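Here is the step on the board, and you start with the groups on and beside its reacting atoms: `COC(=O)[C:4]1=[CH:7][C@@H:6]2C[C@](C)(Cl)[C@H:8]1[O:3][C:1]2=O>>COC(=O)[C:4]1=[CH:8][C@@](C)(Cl)C[CH:6]=[CH:7]1.O=[C:1]=[O:3]`. The step drawn here, read from left to right, is a retro-Diels-Alder loss of carbon dioxide from the bicyclic adduct of a 2-pyrone and an alkene. What do you find at those atoms? C4 carries the methyl ester group and is joined to C7 by a double bond, and C7 carries one hydrogen. C6 and C8 carry one hydrogen each. Beside C8 stands the carbon bearing a methyl group and a chlorine atom, and beside C6 stands a methylene group; these two neighbours are bonded to each other.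

What is the molecule on the left, then? It is a single bicyclic compound: a six-membered ring of carbon atoms spanned by a lactone bridge of two atoms. Which atoms does that bridge link? C8 holds the ring oxygen O3, O3 is bonded to the carbonyl carbon C1, and C1 is bonded to C6.

What stands on the right? You have two separate molecules. One is a methyl ester of a cyclohexadiene, whose ring has the double bonds C4-C8 and C6-C7, linked through C7-C4. The other is carbon dioxide, made up of C1, O3 and the carbonyl oxygen.

Which bonds are gone? C6-C1 breaks and C8-O3 breaks, so the bridge is lost from the ring. And which are new? No bond joins two atoms that were unbonded on the left. Instead, C4-C8 rises to a double bond, C6-C7 rises to a double bond, O3-C1 rises to a double bond, and C7-C4 drops to a single bond.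

One set of geometries, optimised at B3LYP-D3(BJ)/def2-SVP, serves both levels; the energies are electronic, in the gas phase; each reaction energy is taken between the separate, relaxed molecules of the two sides. From B3LYP/def2-SVP to B3LYP-D3(BJ)/def2-SVP this step's reaction energy goes from -10.6 kcal/mol to -4.0 kcal/mol, a shift of +6.6 kcal/mol. Within the class, over 384 counted steps, the shift has a median of +6.2 kcal/mol, eight of ten from +5.5 kcal/mol to +7.2 kcal/mol; this step, one of those counted, lies inside that span. On a further step of the class, add 6.2 kcal/mol to its reaction energy at B3LYP/def2-SVP to estimate the one at B3LYP-D3(BJ)/def2-SVP, usually to within 1.0 kcal/mol (how far that span reaches from its median); the margin tells how well the one level can stand in for the other in this class, not how accurate either is. This step by the rule: -10.6 kcal/mol plus 6.2 kcal/mol comes to -4.4 kcal/mol; the value computed at B3LYP-D3(BJ)/def2-SVP is -4.0 kcal/mol; the two values lie 0.4 kcal/mol apart, inside the margin.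

How often such an estimate holds was counted on some computed cases of the class; for further cases it may hold less often.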